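`[CH2:2]=[O+:1][O-:4].CO[C:6]1=[CH:7]CCCC1=O`

Two new bonds have to be made, C2-C6 and O4-C7, and the step that makes them is `[CH2:2]=[O+:1][O-:4].CO[C:6]1=[CH:7]CCCC1=O>>CO[C@@:6]12C(=O)CCC[C@@H:7]1[O:4][O:1][CH2:2]2`. C2-O1 drops to a single bond, and C6-C7 drops to a single bond. No atom leaves: every atom of the two starting molecules ends up in the product, and no hydrogen changes its place.

Take the small partner first. `[CH2:2]=[O+:1][O-:4]` is a carbonyl oxide, three heavy atoms in a row: the methylene carbon C2, the middle atom O1 with a formal plus charge, and the end atom O4 with a formal minus charge. Its two ends are C2 and O4, and those are the atoms that get new neighbours.

The other partner, `CO[C:6]1=[CH:7]CCCC1=O`, is a six-membered ring ketone. Its one ring double bond runs between C6 and C7. C6 carries the methoxy group and sits directly next to the ketone carbon. C7 carries one hydrogen and is joined to a ring methylene.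

So the two ends of one partner meet the two ends of the other: C2 goes onto C6, and O4 goes onto C7. In the product, `CO[C@:6]12[CH2:2][O:1][O:4][C@H:7]1CCCC2=O`, a five-membered ring has closed, running C6, C7, O4, O1, C2 and back to C6. It shares C6 and C7 with the six-membered ring. The two oxygens stay joined to each other, now as a peroxide link inside the new ring, and the formal charges are gone. C6 now has four neighbours apart from hydrogen: the methoxy oxygen, the ketone carbon, C2 and C7. C7 has O4, C6, the ring methylene and its hydrogen. The ketone and the methoxy group come through untouched, and C6 and C7 are both drawn as stereocentres in the product.

The transition state found for this step has the endo shape. How high is that pass?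

Energies are electronic, at B3LYP-D3(BJ)/def2-SVP; the barrier is counted from the complex of the two partners; each number in a solvent rests on single points at the gas-phase geometries and is set against the gas phase; 0.5 kcal/mol or less counts as about the same.

For this step the calculation gives a barrier of 4.0 kcal/mol in the gas phase.

None of the four media moves the barrier by more than 0.5 kcal/mol: acetonitrile up 0.3 in the conductor-like model and up 0.2 in SMD, toluene up 0.2 and up 0.1: all four count as about the same as in the gas phase.

Charges are IAO charges.

The labelled atoms are C2, O1 and O4 of the carbonyl oxide and C6 and C7 of the ring double bond: C2-C6 forms, O4-C7 forms, C2-O1 drops to a single bond and C6-C7 drops to a single bond.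

At the transition state the labelled atoms bear 0.16 e less charge, signs aside, than at the reactant end of the path.

Of every 100 of the 7,221 steps computed alike whose labelled atoms bear over 0.10 e less charge, signs aside, at the transition state, acetonitrile in the conductor-like model lowers the barrier in 31, leaves it about the same in 37 and raises it in 32: this step is one of the 37 with about the same barrier; in SMD acetonitrile leaves this step's barrier about the same.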